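What could the forecaster see in this case? The structures, the bonds that change, the level and the medium. What could it not see? Any number from the calculation. You get the same view of the step: `COC(=O)[CH-:7][S@@+:5](C)[CH2:9][C:2](N(C)C)=[CH2:1]>>COC(=O)[C@H:7]([CH2:1][C:2](N(C)C)=[CH2:9])[S:5]C`

The step drawn here, read from left to right, is a [2,3]-sigmatropic rearrangement of an allylic sulfonium or ammonium ylide.

Read the drawing with me. C7 carries the ester group and the formal negative charge. It is bonded to S5, which carries the formal positive charge and a methyl group. S5 also holds C9, and C9 is bonded to C2, the carbon with the dimethylamino group and the double bond to C1. Going from left to right, C1-C7 forms and C9-S5 breaks, while C2-C9 rises to a double bond and C1-C2 drops to a single bond.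

What would you reason from that drawing? The forecaster reasoned that the ester group on C7 would delocalise the carbanion and tame it as a nucleophile. It reasoned that the barrier should stand higher than for an unstabilised ylide. The forecaster thought that the dimethylamino group on C2 would push electron density toward C1 and give the incoming carbanion no help. It reasoned that the same group would stabilise positive character at the allylic end and strengthen the emerging double bond. The forecaster judged that the net effect of this group on the barrier would stay limited. The forecaster expected C1-C7 to be somewhat advanced at the saddle point because of the ester stabilisation. It expected C9-S5 to be stretched from its normal length. It pictured both bonds roughly equally far along and a central transition state.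

Now the calculation. How high is the climb? First the convention: unless the sentence names something else, read every energy as enthalpy at B3LYP-D3(BJ)/def2-TZVP on geometries from B3LYP-D3(BJ)/def2-SVP in the gas phase and every barrier as measured from the minimum at the reactant end of the path. The calculation gives an 11.8 kcal/mol barrier at B3LYP-D3(BJ)/def2-TZVP//B3LYP-D3(BJ)/def2-SVP in the gas phase, in enthalpy, above the minimum at the reactant end of the path. The blind forecast of 17.0 kcal/mol for the barrier in enthalpy above the minimum at the reactant end of the path at B3LYP-D3(BJ)/def2-TZVP//B3LYP-D3(BJ)/def2-SVP in the gas phase lies 5.2 kcal/mol over the calculated value. For the step as a whole you get a reaction energy of -30.0 kcal/mol at B3LYP-D3(BJ)/def2-TZVP//B3LYP-D3(BJ)/def2-SVP in the gas phase, in enthalpy, between the minima at the two ends of the path.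

How far apart are the reacting atoms? Take the forming bond, where the optimised structures have C1-C7 measuring 1.53 Å at the product end of the path and C1-C7 measuring 2.63 Å at the transition state. The forecast of 2.20 Å for C1-C7 is 0.43 Å shorter than the calculated value. Then the breaking bond, with C9-S5 measuring 1.88 Å at the reactant end of the path and C9-S5 measuring 2.46 Å at the transition state. On this distance, the forecast of 2.40 Å for C9-S5 is 0.06 Å shorter than the calculated value and counts as a hit.

Next come charges and bond orders. The bond orders are of Wiberg's kind, in the IAO basis and the charges are IAO charges, at B3LYP-D3(BJ)/def2-SVP. What happens on the sulfur and on the ylide carbon? The calculation has S5 with a charge of 0.73 e at the reactant end of the path and C7 with a charge of -0.62 e. Next to these stand S5 with a charge of 0.45 e at the transition state and C7 with a charge of -0.45 e.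

How far has each bond come? The two reacting bonds show a bond order of 0.20 for C1-C7 and a bond order of 0.32 for C9-S5. The carbon frame between them carries a bond order of 1.32 for C2-C9 and a bond order of 1.48 for C1-C2. C1-C7 has made 20% of its change in bond order, and C9-S5 has made 61% of its change in bond order. The two bonds are thus less evenly advanced than the forecaster pictured, with C9-S5 ahead of C1-C7. On average the two forming and breaking bonds stand at 40% of their change in bond order. The path runs in one stage, and along the path C9-S5 changes before C1-C7.

So what does the transition state look like overall? The blind forecast that the transition state would be central holds: the saddle point is central.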